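Here is the step as drawn: `COc1ccc([C:3]#[N+:2][CH2-:4])cc1.NC(=O)[CH:1]=[CH2:5]>>COc1ccc([C:3]2=[N:2][CH2:4][CH2:5][C@@H:1]2C(N)=O)cc1`. Start with what hangs on the reacting atoms. C3 carries a para-methoxyphenyl ring and is drawn triple-bonded to N2, which bears a formal plus charge. N2 in turn carries C4, a methylene end with a formal minus charge. That chain of three atoms, C3, N2 and C4, is the working part of the nitrile ylide `[CH2-][N+]#Cc1ccc(OC)cc1`. Its partner is acrylamide, `[CH2:5]=[CH:1]C(N)=O`. In it, C1 is the alkene carbon that bears the primary amide group and one hydrogen, and C5 is the terminal methylene at the other end of the double bond.

Now the bookkeeping any chemist does with a pencil. The two ends of the ylide chain, C3 and C4, have to meet the two alkene carbons, and the labels pair them: the aryl-bearing carbon meets the amide-bearing carbon, and the methylene end meets the terminal methylene. C3-C1 forms, C4-C5 forms, and C1-C5 drops to a single bond. Two bonds form and none breaks. C4-N2 is drawn as a single bond on both sides. The methoxy group and the amide group come through untouched.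

Walking round the product `COc1ccc([C:3]2=[N:2][CH2:4][CH2:5][C@@H:1]2C(N)=O)cc1`, we pass C3, N2, C4, C5 and C1 and arrive back at C3. Those atoms make a five-membered ring with one nitrogen in it. In that ring N2 is double-bonded to C3, which keeps its aryl group, and the formal charges of the ylide are gone. C4 and C5 are now two neighbouring methylene groups, and C1 is a stereocentre carrying the amide group.

Each number in a solvent rests on single points at the gas-phase geometries, in electronic energy at B3LYP-D3(BJ)/def2-SVP, and is set against the gas phase; the barrier is counted from the complex of the two partners; up to 0.5 kcal/mol counts as about the same. For this ring closure the calculation gives a barrier of 2.6 kcal/mol in the gas phase. In acetonitrile the conductor-like model raises the barrier by 0.7 kcal/mol and SMD raises it by 1.1 kcal/mol. In toluene the conductor-like model raises the barrier by 0.4 kcal/mol and SMD raises it by 0.5 kcal/mol: both count as about the same as in the gas phase. Acetonitrile and toluene leave the barrier about where the other does, 0.3 kcal/mol apart, both in the conductor-like model. Charges are IAO charges. The labelled atoms are C3, the carbon bearing the aryl ring, N2, the nitrogen beside it, C4, the methylene end of the ylide, C1, the alkene carbon bearing the amide group, and C5, the terminal alkene carbon; at them C3-C1 and C4-C5 form and C1-C5 drops to a single bond. Signs aside, the labelled atoms bear about as much charge at the transition state as at the reactant end of the path. In every 100 steps computed alike whose labelled atoms bear about as much charge, signs aside, at the transition state, acetonitrile in the conductor-like model lowers the barrier in 51, raises it in 16 and leaves it about the same in 33: this step belongs to the 16 with the higher barrier; in SMD acetonitrile raises this step's barrier.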